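Question: in the step `CC(C)(C)O[C:5](=[CH2:9])[CH2:8][Se@@:4](C)=[O:2]>>CC(C)(C)O[C:5]([CH2:9][O:2][Se:4]C)=[CH2:8]`, which bonds change between the labelled atoms, and what barrier belongs to that change? A tert-butoxy group sits on C5 through its ether oxygen, and C5 is doubly bonded to the methylene end C9, so C5 and C9 make up an enol ether. The third substituent on C5 is the methylene C8, and C8 carries Se4. Se4 bears a methyl group and a doubly bonded oxygen, O2. The step drawn here, read from left to right, is a [2,3]-sigmatropic rearrangement of an allylic sulfoxide or selenoxide (the Mislow-Evans type).

The reacting atoms make up a chain in the reactant, running from O2 through Se4, C8 and C5 to C9, and the two ends of this chain, O2 and C9, are unbonded as drawn. Five bonds change. One bond forms and one breaks: C9-O2 forms, a new bond between the methylene end and the oxygen on selenium, and C8-Se4 breaks, which takes selenium off the carbon that carries it in the reactant. Three bonds change order in the same step: C5-C8 rises to a double bond, C9-C5 drops to a single bond, and Se4-O2 drops to a single bond. At the saddle point the reacting atoms form a ring of five atoms. The tert-butoxy group and the methyl group stay on the atoms that carry them. The configuration drawn at Se4 belongs to the reactant alone. In the product `[CH2:8]=[C:5]([CH2:9][O:2][Se:4]C)OC(C)(C)C`, O2 links C9 to Se4, Se4 has two bonds, one to O2 and one to its methyl group, and C8 is now the terminal methylene of the new double bond to C5.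

Barriers from the reactant at its lowest located minimum, in electronic energy, in the gas phase, on geometries optimised at B3LYP-D3(BJ)/def2-SVP. Between M06-2X/def2-TZVP and ωB97M-V/def2-TZVP this step's barrier moves by +0.5 kcal/mol: from 23.1 kcal/mol to 23.6 kcal/mol. Among the 99 steps of its class computed alike the median move is +0.4 kcal/mol; between -0.2 kcal/mol and +1.0 kcal/mol lie eight of ten: this step lies inside that span. A small median move, +0.4 kcal/mol: what counts on a next step of this class computed alike is the allowance, 0.6 kcal/mol around the barrier at M06-2X/def2-TZVP with the median added: it held in eight of ten or more of these steps. This step's own sum, 23.5 kcal/mol, misses its barrier at ωB97M-V/def2-TZVP by 0.1 kcal/mol: within the allowance; without the median added the miss is 0.5 kcal/mol; this step is one of the 99 steps counted.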